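A: Start with the drawing: `C[C:2]1(C)[C:5](=O)[O:8][C@H:7]1c1ncco1>>C[C:2](C)=[C:5]=O.c1coc([CH:7]=[O:8])n1`. C2 carries two methyl groups and is bonded to the carbonyl carbon C5. C7 carries one hydrogen and an oxazole ring and is bonded to the ring oxygen O8.

B: And the ring that holds them?

A: It has four atoms: C2, C5, O8 and C7. On the way to the products, C2-C7 breaks and O8-C5 breaks. C2-C5 rises to a double bond, and C7-O8 rises to a double bond.

A: As drawn, from left to right, this step is a [2+2] cycloreversion of a beta-lactone to a ketene and a carbonyl compound.

B: Then what is open? How high is the saddle point of this step? How does that figure move with the kind of energy, with the level and with the medium? And where do the products lie?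

A: Take the height. Energies are given in electronic energy at ωB97M-V/def2-TZVP//B3LYP-D3(BJ)/def2-SVP in the gas phase, unless something else is named, and a barrier is counted from the reactant at its lowest located minimum. For this saddle point the calculation gives a barrier of 63.5 kcal/mol in electronic energy above the reactant at its lowest located minimum at ωB97M-V/def2-TZVP//B3LYP-D3(BJ)/def2-SVP in the gas phase.

B: Now the vibrations, beginning with the zero point.

A: The saddle point then carries a barrier of 60.2 kcal/mol in electronic energy with zero-point energy above the reactant at its lowest located minimum at ωB97M-V/def2-TZVP//B3LYP-D3(BJ)/def2-SVP in the gas phase.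

B: And enthalpy?

A: Here the step has a barrier of 60.6 kcal/mol in enthalpy above the reactant at its lowest located minimum at ωB97M-V/def2-TZVP//B3LYP-D3(BJ)/def2-SVP in the gas phase.

B: Free energy next, then its standard state.

A: Next comes a barrier of 59.4 kcal/mol in free energy (harmonic, 1 atm) above the reactant at its lowest located minimum at ωB97M-V/def2-TZVP//B3LYP-D3(BJ)/def2-SVP in the gas phase. With the other standard state, the step has a barrier of 59.4 kcal/mol in free energy (harmonic, 1 M) above the reactant at its lowest located minimum at ωB97M-V/def2-TZVP//B3LYP-D3(BJ)/def2-SVP in the gas phase.

B: What about the soft vibrations?

A: In the treatment of low modes after Grimme, each vibration's entropy lies between that of a harmonic oscillator and that of a free rotor, and the softer the vibration, the closer to the rotor, while zero-point energy and enthalpy stay harmonic. That treatment gives a barrier of 59.6 kcal/mol in free energy (low modes after Grimme, 1 atm) above the reactant at its lowest located minimum at ωB97M-V/def2-TZVP//B3LYP-D3(BJ)/def2-SVP in the gas phase. With the other standard state, the step has a barrier of 59.6 kcal/mol in free energy (low modes after Grimme, 1 M) above the reactant at its lowest located minimum at ωB97M-V/def2-TZVP//B3LYP-D3(BJ)/def2-SVP in the gas phase.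

B: Keep the geometries and vary the functional and basis. What comes out?

A: On the geometries optimised at B3LYP-D3(BJ)/def2-SVP, the saddle point's and those of the minima on both sides, the barrier in electronic energy above the reactant at its lowest located minimum in the gas phase comes to 55.0 kcal/mol at B3LYP-D3(BJ)/def2-SVP, 62.1 kcal/mol at M06-2X/6-311+G(d,p), 61.5 kcal/mol at M06-2X/def2-TZVP, 64.5 kcal/mol at ωB97X-D/6-311+G(d,p) and 63.5 kcal/mol at ωB97M-V/def2-TZVP.

B: And each one set against the level of the geometries?

A: Take the first pair: in electronic energy in the gas phase, the change from B3LYP-D3(BJ)/def2-SVP to M06-2X/6-311+G(d,p)//B3LYP-D3(BJ)/def2-SVP raises the barrier, counted from the reactant at its lowest located minimum, by 7.1 kcal/mol. For the next pair, in electronic energy in the gas phase, the change from B3LYP-D3(BJ)/def2-SVP to M06-2X/def2-TZVP//B3LYP-D3(BJ)/def2-SVP raises the barrier, counted from the reactant at its lowest located minimum, by 6.5 kcal/mol. The last pair completes the comparison: in electronic energy in the gas phase, the change from B3LYP-D3(BJ)/def2-SVP to ωB97X-D/6-311+G(d,p)//B3LYP-D3(BJ)/def2-SVP raises the barrier, counted from the reactant at its lowest located minimum, by 9.5 kcal/mol.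

B: What do the continuum models do to the saddle point?

A: Begin with the polarizable continuum: going from the gas phase to a conductor-like polarizable continuum model of toluene at B3LYP-D3(BJ)/def2-SVP, in electronic energy, moves the barrier, counted from the reactant at its lowest located minimum, by 0.4 kcal/mol, which counts as about the same. Then, going from the gas phase to a conductor-like polarizable continuum model of acetonitrile at B3LYP-D3(BJ)/def2-SVP, in electronic energy, moves the barrier, counted from the reactant at its lowest located minimum, by 0.6 kcal/mol, which counts as about the same.

B: And the density-based model?

A: Here, going from the gas phase to the SMD (solvation model based on density) continuum model of toluene at B3LYP-D3(BJ)/def2-SVP, in electronic energy, moves the barrier, counted from the reactant at its lowest located minimum, by 0.6 kcal/mol, which counts as about the same. Then, going from the gas phase to the SMD (solvation model based on density) continuum model of acetonitrile at B3LYP-D3(BJ)/def2-SVP, in electronic energy, raises the barrier, counted from the reactant at its lowest located minimum, by 1.1 kcal/mol.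

B: Where does the step lead?

A: It ends at `CC(C)=C=O` beside `O=Cc1ncco1`. The path has a reaction energy in electronic energy between the minima at the two ends of the path at B3LYP-D3(BJ)/def2-SVP in the gas phase that comes to 27.2 kcal/mol. For these ends the calculation also has a reaction energy in electronic energy between the minima at the two ends of the path at ωB97M-V/def2-TZVP//B3LYP-D3(BJ)/def2-SVP in the gas phase that comes to 31.6 kcal/mol.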